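Groups at the reacting atoms, as drawn in `Cl[C:7]#[N+:5][O-:9].CC[C:6]#[C:4]C>>CC[c:6]1[c:7](Cl)[n:5][o:9][c:4]1C`: a chlorine on C7, an ethyl group on C6, a methyl group on C4, and on O9 only its link to N5. The step drawn here, read from left to right, is a 1,3-dipolar cycloaddition of a nitrile oxide to an alkyne. `[O-:9][N+:5]#[C:7]Cl` is the nitrile oxide: C7 is triple-bonded to N5, N5 carries a formal plus charge and O9 a formal minus charge. `C[C:4]#[C:6]CC` is the alkyne, with C6 and C4 as its two triple-bonded carbons. Two bonds form: C7-C6, joining the chlorine carbon to the ethyl carbon, and O9-C4, joining the oxygen to the methyl carbon. The product `CC[c:6]1[c:7](Cl)[n:5][o:9][c:4]1C` has a five-membered ring of C4, C6, C7, N5 and O9, with no formal charges. C7-N5 and C6-C4 are ring bonds there, and neither is triple. No structure was relaxed in a solvent model: each such model acts on the gas-phase geometries as they are; the zero of every barrier is the separated molecules; barriers are told in electronic energy, at B3LYP-D3(BJ)/def2-SVP. This step's barrier stands at 6.7 kcal/mol in the gas phase and at 9.0 kcal/mol in a conductor-like polarizable continuum model of acetonitrile; that makes a shift of +2.3 kcal/mol. In the class as counted, 285 steps, eight of ten shifts lie from +1.1 kcal/mol to +2.9 kcal/mol, around a median of +2.0 kcal/mol; this step, itself counted, lies within that span. Should a further step of the class come up, add 2.0 kcal/mol to its barrier in the gas phase to estimate the one in the conductor-like model of acetonitrile; the margin on that is 0.9 kcal/mol, the span's greatest distance from the median; the margin speaks of the shift alone and leaves open whether the continuum model is right. With this step's own numbers the rule reads 6.7 kcal/mol plus 2.0 kcal/mol, or 8.7 kcal/mol; the barrier computed in the conductor-like model of acetonitrile is 9.0 kcal/mol, a distance of 0.3 kcal/mol, inside the margin; without the 2.0 kcal/mol of the rule the gap is 2.3 kcal/mol.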